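What do the structures show? The partner `[H]/[C-:5]=[O+:9]\[H]` has C5 joined to O9 and to one hydrogen. In each chain, `C[CH2:7]C(C)(C)NC` and `C[CH2:7]C(C)(N)O`, C7 carries a methyl group, H7 and the varied group. The change sits directly on a reacting atom: C7-H7 breaks, C7-C5 forms, and C5-H7 forms as well.

Which groups are compared? The 2-(methylamino)propan-2-yl group joins C7 through a carbon that bears two methyl groups and a methylamino group. The 1-amino-1-hydroxyethyl group joins C7 through a carbon that bears a methyl, an amino and a hydroxy group.

What should that do to the barrier? The forecaster pictured C5 drawing H7 across as a hydride-like partner. It reasoned that the hydroxy group would drain electron density from C7-H7 and make the insertion slower. It expected the methyl and methylamino groups to push density toward C7, but was mistaken about the methylamino group, which lies beyond a saturated carbon and withdraws density inductively. It argued that the hydroxy group would hold on to O9 in the complex and lift the barrier measured from there. The forecaster concluded that the 2-(methylamino)propan-2-yl member would have the lower barrier, and it guessed a size for the gap.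

Now the barriers. Unless something else is named, an energy here is an electronic energy at ωB97M-V/def2-TZVP on geometries from B3LYP-D3(BJ)/def2-SVP in the gas phase, and a barrier is counted from the complex of the two partners. The blind forecast that the 2-(methylamino)propan-2-yl member would have the lower barrier does not hold: the barrier in electronic energy above the complex of the two partners at ωB97M-V/def2-TZVP//B3LYP-D3(BJ)/def2-SVP in the gas phase for the 2-(methylamino)propan-2-yl member, 29.7 kcal/mol, is higher than that for the 1-amino-1-hydroxyethyl member, 27.1 kcal/mol.

The barrier in electronic energy above the complex of the two partners at ωB97M-V/def2-TZVP//B3LYP-D3(BJ)/def2-SVP in the gas phase of the 1-amino-1-hydroxyethyl member lies 2.6 kcal/mol below that of the 2-(methylamino)propan-2-yl member. The blind forecast of 2.0 kcal/mol for the gap by which the 2-(methylamino)propan-2-yl member would lie below the other, both barriers taken in electronic energy above the complex of the two partners at ωB97M-V/def2-TZVP//B3LYP-D3(BJ)/def2-SVP in the gas phase, came out 4.6 kcal/mol too large.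

What do the two transition states look like? In each, three of the four named atoms form a ring, and C5-O9 lies outside it. The bonds to ask about are C7-H7, at the atom that carries the group, then C7-C5 and C5-H7. The bond orders are of Wiberg's kind, in the IAO basis, at B3LYP-D3(BJ)/def2-SVP. The two members are about the same in the C5-H7 distance, the C7-C5 distance, the C7-H7 distance, the mean share of their change in bond order that the three forming and breaking bonds have made and the synchronicity, all at the transition state. The transition state is central in both members.

Where does the step end? In each product C5 carries the former H7 and a hydroxy group, and C5 is joined to C7. The reaction energy in electronic energy between the minima at the two ends of the path at ωB97M-V/def2-TZVP//B3LYP-D3(BJ)/def2-SVP in the gas phase for the 1-amino-1-hydroxyethyl member, -64.0 kcal/mol, is lower than that for the 2-(methylamino)propan-2-yl member, -62.7 kcal/mol.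

One more pair of barriers remains. The calculation behind the geometries has a barrier of 24.3 kcal/mol in electronic energy above the complex of the two partners at B3LYP-D3(BJ)/def2-SVP in the gas phase for the 2-(methylamino)propan-2-yl member. Beside it stands a barrier of 21.6 kcal/mol in electronic energy above the complex of the two partners at B3LYP-D3(BJ)/def2-SVP in the gas phase for the 1-amino-1-hydroxyethyl member.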